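The forecaster in this case worked from a narrow base. It saw the two structures, the bonds that change, the level, the medium and the questions put to it, and every number of the calculation stayed hidden from it. The step as drawn is `CC(=O)N[c:3]1o[cH:2][cH:1][cH:7]1.COC(=O)OC[CH:5]=[O:6]>>COC(=O)OC[C@H:5]1[C@@:3]2(NC(C)=O)O[C@H:2]([CH:1]=[CH:7]2)[O:6]1`. As drawn, from left to right, this step is a hetero-Diels-Alder reaction of a diene with a heterodienophile. Partner A is `CC(=O)N[c:3]1[cH:7][cH:1][cH:2]o1`, which bears C1, C2, C3 and C7, and partner B is `COC(=O)OC[CH:5]=[O:6]`, which bears C5 and O6.

The structures themselves can be read directly. Partner A is a furan, a ring of five atoms in which the oxygen is bonded to both C2 and C3. C3 also bears the nitrogen of an acetamido group, and the ring runs on from C3 through C7 and C1 to C2. Partner B is an aldehyde, with C5 doubly bonded to O6. C5 also carries a methylene group that leads to a methyl carbonate. Two bonds form, C3-C5 and C2-O6, and they tie the aldehyde across the two ring carbons that flank the furan oxygen. In the drawn product, C3-C7 and C1-C2 drop to single bonds, C7-C1 rises to a double bond, and C5-O6 drops to a single bond.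

The forecaster reasoned that the acetamido nitrogen would donate strongly into the furan ring. It reasoned, mistakenly, that C3 would then be the most nucleophilic carbon of partner A, when a donor on C3 in fact makes the far terminus, C2, the more nucleophilic end. It expected C5 to be the electrophilic end of the carbonyl, further activated by the carbonate oxygen near it. The forecaster argued that C3 and C5 should therefore be the pair to draw close. It expected C3-C5 to be well advanced at the transition state. It expected C2-O6 to be still long, because on the same mistaken premise it took C2 for the less nucleophilic terminus. The forecaster concluded that the transition state would be central overall, with one bond largely formed and the other barely begun. For the energy, the forecaster reasoned that a donor-substituted diene and a polarized carbonyl would have a small gap between their interacting orbitals. It argued that this gap should hold the barrier down even at the cost of the furan ring.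

The calculation can now be taken one question at a time, starting from the geometry. The optimised structure is a saddle point with a single imaginary frequency of 466i cm-1. For the carbon-carbon contact, this structure has C3-C5 at 1.90 Å at the transition state. The forecast of 2.02 Å for C3-C5 came out 0.12 Å too long, which counts as a hit. For the carbon-oxygen contact, it has C2-O6 at 2.03 Å. The forecast of 2.45 Å for C2-O6 came out 0.42 Å too long. For comparison, the two new bonds finish as C3-C5 at 1.58 Å at the product end of the path and C2-O6 at 1.46 Å.

Distances alone leave open how much bonding has developed at the saddle point, so the electronic structure comes next. Here the charges are IAO charges and the bond orders are of Wiberg's kind, in the IAO basis, at B3LYP-D3(BJ)/def2-SVP. The two forming bonds carry a bond order of 0.57 for C3-C5 at the transition state and a bond order of 0.35 for C2-O6. C3-C5 has covered 63% of the way to its product bond order, and C2-O6 has covered 40% of the way to its product bond order. On average the two forming bonds stand at 51% of their change in bond order, and the structure has a synchronicity of 0.78 at the transition state. The blind forecast that the transition state would be central holds: this is a central transition state. C3-C5 is further along than C2-O6 at the transition state. As for the vibration at the saddle point, C3-C5 makes up 57% of the stretching of the two forming bonds in the imaginary mode, and C2-O6 makes up 43% of the stretching of the two forming bonds in the imaginary mode. The path has a single stage.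

The remaining bonds of the reacting framework belong to the same structure. Within the furan ring the calculation finds a bond order of 1.62 for C7-C1 at the transition state, a bond order of 1.16 for C3-C7 and a bond order of 1.23 for C1-C2. The carbonyl of partner B shows a bond order of 1.34 for C5-O6. At the two ends of the forming carbon-oxygen contact, the ring carbon appears as C2 with a charge of -0.01 e at the reactant end of the path and C2 with a charge of 0.18 e at the transition state. The carbonyl oxygen appears as O6 with a charge of -0.37 e at the reactant end of the path and O6 with a charge of -0.50 e at the transition state.

That leaves the energy. Throughout, energies are given in electronic energy at ωB97X-D/def2-TZVP//B3LYP-D3(BJ)/def2-SVP in the gas phase and a barrier is counted from the separated molecules, unless something else is named. The partners must first be brought into their saddle-point shapes, and the electronic distortion energy of partner B at B3LYP-D3(BJ)/def2-SVP in the gas phase, 22.4 kcal/mol, is smaller than that of partner A, 30.6 kcal/mol. Against this cost stands an electronic interaction energy of -36.0 kcal/mol between the two distorted partners at the transition state at B3LYP-D3(BJ)/def2-SVP in the gas phase. The balance of the whole step is a 0.8 kcal/mol reaction energy at ωB97X-D/def2-TZVP//B3LYP-D3(BJ)/def2-SVP in the gas phase, in electronic energy, between the separate, relaxed molecules of the two sides. For the climb itself, the geometry level offers a 17.1 kcal/mol barrier at B3LYP-D3(BJ)/def2-SVP in the gas phase, in electronic energy, above the separated molecules. The final figure for the climb is a 23.2 kcal/mol barrier at ωB97X-D/def2-TZVP//B3LYP-D3(BJ)/def2-SVP in the gas phase, in electronic energy, above the separated molecules. The blind forecast of 17.0 kcal/mol for the barrier in electronic energy above the separated molecules at ωB97X-D/def2-TZVP//B3LYP-D3(BJ)/def2-SVP in the gas phase came out 6.2 kcal/mol too low. With the geometries unchanged, a better level, ωB97M-V/def2-TZVP, gives this step a reaction energy of -4.7 kcal/mol. In electronic energy the step is therefore downhill, not uphill.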